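`C[N:8]([N:9](N)[CH:2](C)N)[CH3:4]`

Start with the bonds, because the whole case hangs on them. C4-H2 forms; C2-H2 breaks; C4-N8 breaks. Look at the reactant, `C[N:8]([N:9](N)[CH:2](C)N)[CH3:4]`, and find these atoms. C4 is one of the two methyl carbons on N8. N8 is joined to N9, and N9 carries an amino group and the carbon C2. C2 in turn holds a methyl group, an amino group and the hydrogen H2. What happens, then? The methyl carbon C4 leaves N8 and takes H2 away from C2, so methane, `[CH4:4]`, departs. What stays is `C[N-:8][N+:9](=[NH2+])[C-:2](C)N`, drawn with formal charges on N8, on N9, on C2 and on the nitrogen attached to N9. You can read the whole event in one line: `C[N:8]([N:9](N)[CH:2](C)N)[CH3:4]>>C[N-:8][N+:9](=[NH2+])[C-:2](C)N.[CH4:4]`.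

Where do the structures come from? The saddle point and the minima on either side of it were optimised at B3LYP-D3(BJ)/def2-SVP in the gas phase. The two other levels you will meet are energies taken on those same structures.

Now put the questions. How high is the barrier for a step that breaks two bonds and makes one? What do the other levels give for the same saddle point? And how does the product side lie against the reactant side?

Before any value, fix the convention: energies are given in electronic energy at B3LYP-D3(BJ)/def2-SVP in the gas phase, unless something else is named, and a barrier is counted from the minimum at the reactant end of the path.

On to the barriers. Across the three levels, keeping the structures of the saddle point and of the minima on both sides as B3LYP-D3(BJ)/def2-SVP gave them, the barrier in electronic energy above the minimum at the reactant end of the path in the gas phase is 70.5 kcal/mol at B3LYP-D3(BJ)/def2-SVP, 79.8 kcal/mol at M06-2X/def2-TZVP and 78.1 kcal/mol at ωB97M-V/def2-TZVP.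

Next, the reaction energies, in the same order of levels. At the geometry's own level you find a 20.2 kcal/mol reaction energy in electronic energy between the minima at the two ends of the path at B3LYP-D3(BJ)/def2-SVP in the gas phase. The second level in our order yields a 25.1 kcal/mol reaction energy in electronic energy between the minima at the two ends of the path at M06-2X/def2-TZVP//B3LYP-D3(BJ)/def2-SVP in the gas phase. The third yields a 25.0 kcal/mol reaction energy in electronic energy between the minima at the two ends of the path at ωB97M-V/def2-TZVP//B3LYP-D3(BJ)/def2-SVP in the gas phase.

What remains? The shifts of the barrier against the geometry's own level, one at a time. For the second level, in electronic energy in the gas phase, the change from B3LYP-D3(BJ)/def2-SVP to M06-2X/def2-TZVP//B3LYP-D3(BJ)/def2-SVP raises the barrier, counted from the minimum at the reactant end of the path, by 9.3 kcal/mol. For the third level, in electronic energy in the gas phase, the change from B3LYP-D3(BJ)/def2-SVP to ωB97M-V/def2-TZVP//B3LYP-D3(BJ)/def2-SVP raises the barrier, counted from the minimum at the reactant end of the path, by 7.7 kcal/mol.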